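Start with what you can read off the drawing: `Fc1ccc(/[CH:3]=[CH:6]/[O:4][CH2:7][CH:5]=[CH2:2])cc1>>Fc1ccc([C@H:3]([CH2:2][CH:5]=[CH2:7])[CH:6]=[O:4])cc1`. What sits on the reacting atoms? C3 carries a para-fluorophenyl ring and one hydrogen, and a double bond joins it to C6. C6 carries one hydrogen and the oxygen O4. O4 is bonded to C7, a methylene carbon, and C7 is bonded to C5, which a double bond joins to the terminal methylene carbon C2. So you can walk along an open chain, C3, C6, O4, C7, C5, C2, with two double bonds in it and with O4 and C7 between them.

Now look at the right-hand side. What has to change? C3 keeps its aryl ring and its hydrogen, but it is bonded to C2 in the product, so C3-C2 forms. C7 has lost its oxygen, so O4-C7 breaks. That makes one bond formed and one broken, and the double bonds have to shift to match. What becomes of them? C6-O4 rises to a double bond, which gives the aldehyde group on C3, and C3-C6 drops to a single bond. C7-C5 rises to a double bond, and C5-C2 drops to a single bond. Notice how the two ends of the allyl group trade places: C7, once bound to oxygen, is the terminal alkene carbon in the product, and C2, once the terminal alkene carbon, is the methylene carbon on C3. C3 now bears four different groups, and the product is drawn as one enantiomer.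

Neither side of the drawing has a new ring, so where does a ring appear? At the saddle point the reacting atoms form a ring of six atoms, and the calculation has it as a boat.

No structure was relaxed in a solvent: each number there rests on single points at the gas-phase geometries and is set against the gas phase; energies are electronic, at B3LYP-D3(BJ)/def2-SVP, the barrier counted from the minimum at the reactant end of the path; 0.5 kcal/mol or less counts as about the same. For this rearrangement the calculation gives a barrier of 29.3 kcal/mol in the gas phase. The ring at the saddle point holds O4 and five carbon atoms, with the fluorine outside it. In the conductor-like model acetonitrile lowers the barrier by 1.1 kcal/mol and toluene lowers it by 0.6 kcal/mol. In SMD acetonitrile lowers the barrier by 0.6 kcal/mol and toluene lowers it by 0.4 kcal/mol: the second counts as about the same as in the gas phase. Which of the two continuum models is used, the conductor-like one or SMD, moves the barrier by no more than 0.5 kcal/mol for either solvent. By charge is meant the IAO charge. The labelled atoms are C3, C6, O4, C7, C5 and C2 of the chain you walked along, and at them C3-C2 forms, O4-C7 breaks, C6-O4 and C7-C5 each rise to a double bond, and C3-C6 and C5-C2 each drop to a single bond. At the transition state the labelled atoms bear 0.19 e more charge, signs aside, than at the reactant end of the path. Of every 100 steps computed alike whose labelled atoms bear over 0.10 e more charge, signs aside, at the transition state, acetonitrile in the conductor-like model lowers the barrier in 64, leaves it about the same in 20 and raises it in 16: this step is one of the 64 with the lower barrier; in SMD acetonitrile lowers this step's barrier.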